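`FC(F)(F)c1cccc[n:4]1.CC(C)[C:6](=[O:7])[O:1][OH:8]`

Look at four bonds, N4-O8, H8-O7, O8-H8 and O8-O1: which of them have to be made, and which broken? You can read the answer from the reaction as drawn: `FC(F)(F)c1cccc[n:4]1.CC(C)[C:6](=[O:7])[O:1][OH:8]>>FC(F)(F)c1cccc[n+:4]1[O-:8].CC(C)[C:6]([OH:7])=[O:1]`. As drawn, from left to right, this step is an oxidation of a pyridine at nitrogen to its N-oxide by a peracid.

What stands on the left? One molecule is a pyridine with a trifluoromethyl group on the ring carbon beside the nitrogen N4, and N4 carries no hydrogen and no formal charge. The other is the peracid: an isopropyl group sits on its carbonyl carbon C6, and a chain of two oxygens, O1 and then O8, ends in the hydrogen H8.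

What stands on the right? One product is the pyridine with O8 bound to N4, and the drawing gives N4 a formal plus charge and O8 a formal minus charge. The other product is a carboxylic acid, with its acid group at C6.

Now set the two sides against each other. N4-O8 is a new bond, and H8-O7 is a new bond as well. O8-H8 is gone, and O8-O1 is gone too. Where does H8 end up? On O7, the carbonyl oxygen of the peracid. And what happens at C6? C6-O7 drops to a single bond, and O1-C6 rises to a double bond. Mind the labels here: in the acid, the carbonyl oxygen is O1, and the oxygen that bears the hydrogen is O7.

In this class two molecules become two others; the geometries, the harmonic frequencies and the energies all come from one level, B3LYP-D3(BJ)/def2-SVP in the gas phase; a reaction energy here is the product side's energy less the reactant side's, taken between the separate, relaxed molecules of the two sides. This step's reaction energy is -22.3 kcal/mol in electronic energy and -21.7 kcal/mol with zero-point energy: a correction of +0.6 kcal/mol. Zero-point energy is what vibrations hold even at absolute zero: the correction is the product side's zero-point energy less the reactant side's. For the 2,488 computed steps of whatever class in which two molecules become two others, the largest with 24 non-hydrogen atoms, the correction has a median of +1.2 kcal/mol, and four in five lie between -0.2 kcal/mol and +1.8 kcal/mol; where no class is known, the rule by the count of molecules adds nothing to the electronic reaction energy; keep a margin of 1.8 kcal/mol. A step run backwards has the opposite correction, though, so that estimate holds only for steps like those counted. +0.6 kcal/mol is the median correction of 58 counted steps of this one class; four in five of them lie from +0.5 kcal/mol to +0.7 kcal/mol; the step told here stands inside that range. With the class known, add 0.6 kcal/mol to a further step's electronic reaction energy to get the one with zero-point energy, with a margin of 0.1 kcal/mol, and at least four in five of the counted corrections lie that near the median; neither margin says how accurate a reaction energy is at this level: each measures the spread of the correction. Worked on this step, the rule by the count of molecules keeps -22.3 kcal/mol; the calculation has -21.7 kcal/mol; the two lie 0.6 kcal/mol apart, inside the count's margin of 1.8 kcal/mol. The class's rule on this step: -22.3 kcal/mol plus 0.6 kcal/mol gives -21.7 kcal/mol, which is the computed value to the tenth; of the two the class's rule lands nearer.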